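What has to be known first is what is drawn: `C1CC1[N+:3](=[CH2:1])[O-:9].Cl[C:6]#[CH:7]>>Cl[C:6]1=[CH:7][CH2:1][N:3](C2CC2)[O:9]1`. The forecaster pictured C1, N3 and O9 as an allyl-type three-atom dipole that would add across the triple bond. As drawn, from left to right, this step is a 1,3-dipolar cycloaddition of a nitrone to an alkyne. Partner A is `[CH2:1]=[N+:3]([O-:9])C1CC1`, which bears C1, N3 and O9, and partner B is `[CH:7]#[C:6]Cl`, which bears C6 and C7. Two bonds form as drawn, C1-C7 and O9-C6, and a ring of five atoms closes, with chlorine on C6 and the cyclopropyl group on N3.

Which end should meet which, and what would that do to the two contacts? The forecaster reasoned that chlorine should make C6 the more electrophilic alkyne carbon by inductive withdrawal. It reasoned that lone-pair donation should push electron density onto C7. The forecaster argued that O9 would be the nucleophilic end of the dipole and C1 the electrophilic end. It concluded that pairing O9 with C6 and C1 with C7 would suit both polarities. The forecaster expected the two new bonds to be unequally developed at the saddle. It expected the carbon-carbon bond to be somewhat shorter than the carbon-oxygen bond.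

How high should the climb be? The forecaster thought an alkyne would be a poorer dipolarophile than an alkene because its linear carbons would have to bend out of line. It argued that chlorine would lower the acceptor orbital of the alkyne and that the small dipole would help. The forecaster reasoned its way from these two sides to a figure for the barrier above the encounter complex. And how far along should the saddle be? It expected the alkyne to be distorted there yet short of product geometry. The forecaster concluded that the transition state would be central.

The calculation has to settle these one at a time, and the opening question is how many stages the path has. The path has a single stage. How long are the new contacts at its saddle point? The optimised structure has C1-C7 measuring 2.21 Å at the transition state. For this bond, the forecast of 2.20 Å for C1-C7 came out 0.01 Å too short, which counts as a hit. On the oxygen side the saddle point has O9-C6 measuring 2.16 Å. The forecast of 2.27 Å for O9-C6 came out 0.11 Å too long, which counts as a hit. The product end of the path has C1-C7 measuring 1.51 Å at the product end of the path and O9-C6 measuring 1.36 Å.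

A distance leaves open how much bond is there. The bond orders are of Wiberg's kind, in the IAO basis and the charges are IAO charges, at B3LYP-D3(BJ)/def2-SVP. The new contacts carry a C1-C7 bond order of 0.33 at the transition state and an O9-C6 bond order of 0.27. The bonds that the partners bring carry a C1-N3 bond order of 1.41, a C7-C6 bond order of 2.48 and an N3-O9 bond order of 1.24. How far has each new bond come? C1-C7 stands at 32% of its change in bond order, and O9-C6 stands at 26% of its change in bond order. On average the two forming bonds stand at 29% of their change in bond order. The blind forecast that the transition state would be central does not hold: the saddle point is early.

What remains is the cost. Here the level is PBE0-D3(BJ)/def2-TZVP//B3LYP-D3(BJ)/def2-SVP in the gas phase, energies are told in electronic energy and a barrier is measured from the complex of the two partners, save where something else is named. The bill opens with 9.9 kcal/mol of electronic energy to distort partner A into its transition-state shape at B3LYP-D3(BJ)/def2-SVP in the gas phase. Beside it stands 11.5 kcal/mol of electronic energy to distort partner B into its transition-state shape at B3LYP-D3(BJ)/def2-SVP in the gas phase. Against these stands an electronic interaction energy of -12.9 kcal/mol between the two distorted partners at the transition state at B3LYP-D3(BJ)/def2-SVP in the gas phase. The step as a whole carries a reaction energy of -52.3 kcal/mol at PBE0-D3(BJ)/def2-TZVP//B3LYP-D3(BJ)/def2-SVP in the gas phase, in electronic energy, between the minima at the two ends of the path. How high, then, is the saddle point above the complex? On the geometries optimised at B3LYP-D3(BJ)/def2-SVP, the saddle point's and those of the minima on both sides, the barrier in electronic energy above the complex of the two partners in the gas phase comes to 12.5 kcal/mol at B3LYP-D3(BJ)/def2-SVP, 14.5 kcal/mol at B3LYP-D3(BJ)/def2-TZVP, 13.1 kcal/mol at M06-2X/6-31G(d), 10.7 kcal/mol at PBE0-D3(BJ)/def2-SVP and 12.6 kcal/mol at PBE0-D3(BJ)/def2-TZVP. The blind forecast of 17.0 kcal/mol for the barrier in electronic energy above the complex of the two partners at PBE0-D3(BJ)/def2-TZVP//B3LYP-D3(BJ)/def2-SVP in the gas phase came out 4.4 kcal/mol too high.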